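The ring in which the bonds change holds five reacting atoms at the saddle point of the step `Cl[C:5]#[N+:7][O-:6].c1ccc(/[CH:9]=[N:8]/C2CC2)cc1>>Cl[C:5]1=[N:7][O:6][C@H:9](c2ccccc2)[N:8]1C1CC1`: C5, N7 and O6 from `[O-:6][N+:7]#[C:5]Cl`, N8 and C9 from `[CH:9](=[N:8]\C1CC1)/c1ccccc1`. The step drawn here, read from left to right, is a 1,3-dipolar cycloaddition of a nitrile oxide to an imine. In the first partner, C5 carries the chlorine and is triply bonded to N7; N7 bears the formal positive charge and O6 the formal negative charge. In the second partner, N8 is doubly bonded to C9, N8 carries the cyclopropyl group, and C9 carries the phenyl group. Two bonds form, C5-N8 and O6-C9. N8-C9 drops to a single bond, and C5-N7 is drawn triple on the left and double on the right.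

The saddle point and the minima on both sides were optimised at B3LYP-D3(BJ)/def2-SVP in the gas phase, and every other level discussed here is a single point on those structures. What barrier does this saddle point carry at the level of its own geometry, and what do the other levels give for it? How far does each of those numbers lie from the first? This case speaks for one saddle point and these levels alone.

The setting, unless another is named: electronic energy, B3LYP-D3(BJ)/def2-SVP, the gas phase, with a barrier measured from the separated molecules. For the saddle point, the calculation finds a barrier of 3.7 kcal/mol in electronic energy above the separated molecules at B3LYP-D3(BJ)/def2-SVP in the gas phase. The first single point keeps the basis set of the geometry's own level and leaves off the dispersion term. It yields a barrier of 13.6 kcal/mol in electronic energy above the separated molecules at B3LYP/def2-SVP//B3LYP-D3(BJ)/def2-SVP in the gas phase. Next comes a change of basis set alone, with a barrier of 6.5 kcal/mol in electronic energy above the separated molecules at B3LYP-D3(BJ)/def2-TZVP//B3LYP-D3(BJ)/def2-SVP in the gas phase. The remaining three levels each change both functional and basis set. Two of them bring a barrier of 7.6 kcal/mol in electronic energy above the separated molecules at PBE0-D3(BJ)/def2-TZVP//B3LYP-D3(BJ)/def2-SVP in the gas phase and a barrier of 7.5 kcal/mol in electronic energy above the separated molecules at M06-2X/6-311+G(d,p)//B3LYP-D3(BJ)/def2-SVP in the gas phase. The final single point assigns a barrier of 7.8 kcal/mol in electronic energy above the separated molecules at ωB97X-D/6-311+G(d,p)//B3LYP-D3(BJ)/def2-SVP in the gas phase.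

Now the reaction energies, taken in the same sequence of levels. The level of the geometry itself gives a -45.0 kcal/mol reaction energy in electronic energy between the separate, relaxed molecules of the two sides at B3LYP-D3(BJ)/def2-SVP in the gas phase. Leaving off the dispersion term, the calculation arrives at a -35.9 kcal/mol reaction energy in electronic energy between the separate, relaxed molecules of the two sides at B3LYP/def2-SVP//B3LYP-D3(BJ)/def2-SVP in the gas phase. The change of basis set brings a -40.7 kcal/mol reaction energy in electronic energy between the separate, relaxed molecules of the two sides at B3LYP-D3(BJ)/def2-TZVP//B3LYP-D3(BJ)/def2-SVP in the gas phase. The remaining levels yield a -48.3 kcal/mol reaction energy in electronic energy between the separate, relaxed molecules of the two sides at PBE0-D3(BJ)/def2-TZVP//B3LYP-D3(BJ)/def2-SVP in the gas phase and a -52.9 kcal/mol reaction energy in electronic energy between the separate, relaxed molecules of the two sides at M06-2X/6-311+G(d,p)//B3LYP-D3(BJ)/def2-SVP in the gas phase. Closing the series stands a -51.0 kcal/mol reaction energy in electronic energy between the separate, relaxed molecules of the two sides at ωB97X-D/6-311+G(d,p)//B3LYP-D3(BJ)/def2-SVP in the gas phase.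

How far, then, does each barrier lie from the one at the geometry's own level? For the dispersion term, at B3LYP-D3(BJ)/def2-SVP, in electronic energy, the D3(BJ) dispersion term lowers the barrier, counted from the separated molecules, by 9.9 kcal/mol. Turning to the basis set, with B3LYP-D3(BJ)/def2-SVP as the reference, B3LYP-D3(BJ)/def2-TZVP//B3LYP-D3(BJ)/def2-SVP gives a barrier, counted from the separated molecules, that is 2.8 kcal/mol higher, in electronic energy in the gas phase. Among the levels that change both functional and basis set, with B3LYP-D3(BJ)/def2-SVP as the reference, PBE0-D3(BJ)/def2-TZVP//B3LYP-D3(BJ)/def2-SVP gives a barrier, counted from the separated molecules, that is 3.9 kcal/mol higher, in electronic energy in the gas phase. For the next of these, with B3LYP-D3(BJ)/def2-SVP as the reference, M06-2X/6-311+G(d,p)//B3LYP-D3(BJ)/def2-SVP gives a barrier, counted from the separated molecules, that is 3.8 kcal/mol higher, in electronic energy in the gas phase. For the final level, with B3LYP-D3(BJ)/def2-SVP as the reference, ωB97X-D/6-311+G(d,p)//B3LYP-D3(BJ)/def2-SVP gives a barrier, counted from the separated molecules, that is 4.1 kcal/mol higher, in electronic energy in the gas phase.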